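Start with the groups at the reacting atoms as you read them from `C[c:5]1[n:6][n:1][cH:3][n:9][n:11]1.CC(C)[C:4]#[CH:10]>>CC(C)[C:4]1=[CH:10][C@H:3]2[N:1]=[N:6][C@:5]1(C)[N:11]=[N:9]2`: a methyl group sits on C5, a hydrogen on C3, an isopropyl group on C4 and a hydrogen on C10. The step drawn here, read from left to right, is a Diels-Alder reaction of an azine with an alkyne. What are the two molecules? The azine `C[c:5]1[n:6][n:1][cH:3][n:9][n:11]1` is a six-membered ring of four nitrogens and two carbons, running C5, N6, N1, C3, N9, N11, with two nitrogens between C5 and C3 on either side. The alkyne `[CH:10]#[C:4]C(C)C` has its triple bond between C4 and C10, and C10 is the terminal carbon. Which bonds change? Two bonds form, C5-C4 and C3-C10. C4-C10 goes from a triple to a double bond. C5-N6, C5-N11, N1-C3 and N9-C3 each drop to a single bond, while N6-N1 and N11-N9 each rise to a double bond. And what is new in `CC(C)[C:4]1=[CH:10][C@H:3]2[N:1]=[N:6][C@:5]1(C)[N:11]=[N:9]2`? It is a bicycle with C3 and C5 as bridgeheads, linked by three two-atom bridges, and each bridgehead is now a saturated carbon, bearing hydrogen at C3 and methyl at C5. Electronic energies in the gas phase, barriers from the separated molecules; both levels on geometries from B3LYP-D3(BJ)/def2-SVP. At B3LYP/def2-SVP this step's barrier is 24.0 kcal/mol, at B3LYP-D3(BJ)/def2-SVP 14.4 kcal/mol: a move by -9.6 kcal/mol. That move has a median of -9.1 kcal/mol in its class (182 steps computed alike) and runs from -10.9 kcal/mol to -7.2 kcal/mol in eight of ten: this step lies inside that span. Take the barrier at B3LYP/def2-SVP of a next step computed alike and add the median of its class; the barrier at B3LYP-D3(BJ)/def2-SVP should lie within 1.9 kcal/mol of that: of the steps counted, eight of ten or more bear that out. With nothing added this step's barriers at B3LYP/def2-SVP and at B3LYP-D3(BJ)/def2-SVP lie 9.6 kcal/mol apart; the median puts the sum at 14.9 kcal/mol, a distance of 0.5 kcal/mol: within the allowance. This step belongs to the 182 steps counted.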